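The forecaster pictured one single event on seeing the reaction `C[C:5](c1ccccc1)=[N+:7]=[N-:6].FC[C:2]#[CH:8]>>C[C@:5]1(c2ccccc2)[N:7]=[N:6][CH:8]=[C:2]1CF`. As drawn, from left to right, this step is a 1,3-dipolar cycloaddition of a diazo compound to an alkyne. Partner A is `C[C:5](=[N+:7]=[N-:6])c1ccccc1`, which bears C5, N6 and N7, and partner B is `[CH:8]#[C:2]CF`, which bears C2 and C8.

What can be read off the drawing alone? C5 carries a methyl group and a phenyl group, C2 carries the fluoromethyl group, and C8 carries a hydrogen. Two new bonds must form, C5-C2 and N6-C8, and they close a ring of five atoms: C5, N7, N6, C8 and C2.

Everything beyond that drawing has to be argued. What would decide the height of the climb? The forecaster reasoned that the methyl and phenyl groups on C5 would make the dipole rich in electrons. It argued that the phenyl group would also steady the dipole before reaction and that this should raise the barrier somewhat. The fluoromethyl group was thought to be a mild acceptor acting through its bonds, so the alkyne should be weakly activated. The forecaster judged that these arguments would fix a figure for the barrier above the complex of the two partners.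

How would the two new bonds share the work? The forecaster reasoned that C5 should be the more nucleophilic end and C2 the more electrophilic alkyne carbon. It expected C5-C2 to be the shorter of the two at the transition state, and N6-C8 was thought to be the longer. The forecaster concluded that both bonds would still be long and that the ring closure should release energy. It judged that the transition state would be early.

Each of these claims needs a number before it can be weighed, and energies need a convention. Unless the sentence names something else, read every energy as electronic energy at ωB97M-V/def2-TZVP on geometries from B3LYP-D3(BJ)/def2-SVP in the gas phase and every barrier as measured from the complex of the two partners.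

What does the step amount to from end to end? The path spans a reaction energy of -49.5 kcal/mol at ωB97M-V/def2-TZVP//B3LYP-D3(BJ)/def2-SVP in the gas phase, in electronic energy, between the minima at the two ends of the path. And how high is the pass on the way there? The calculation offers two figures. The opening one is a 10.0 kcal/mol barrier at B3LYP-D3(BJ)/def2-SVP in the gas phase, in electronic energy, above the separated molecules. The second figure is an 18.9 kcal/mol barrier at ωB97M-V/def2-TZVP//B3LYP-D3(BJ)/def2-SVP in the gas phase, in electronic energy, above the complex of the two partners. The blind forecast of 20.0 kcal/mol for the barrier in electronic energy above the complex of the two partners at ωB97M-V/def2-TZVP//B3LYP-D3(BJ)/def2-SVP in the gas phase came out 1.1 kcal/mol too high, which counts as a hit.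

What does bending the partners into shape cost? The electronic distortion energy of partner B at B3LYP-D3(BJ)/def2-SVP in the gas phase, 9.7 kcal/mol, is smaller than that of partner A, 17.6 kcal/mol. What do the bent partners offer each other at that point? The calculation has an electronic interaction energy of -17.4 kcal/mol between the two distorted partners at the transition state at B3LYP-D3(BJ)/def2-SVP in the gas phase.

Which pairing of frontier orbitals lies closer? The levels involved on one side are the HOMO of partner A at -5.4 eV at B3LYP-D3(BJ)/def2-SVP and the LUMO of partner B at 0.1 eV at B3LYP-D3(BJ)/def2-SVP. The opposite pairing uses the HOMO of partner B at -7.8 eV at B3LYP-D3(BJ)/def2-SVP and the LUMO of partner A at -1.5 eV at B3LYP-D3(BJ)/def2-SVP. The gap from the HOMO of partner B to the LUMO of partner A at B3LYP-D3(BJ)/def2-SVP, 6.3 eV, is larger than the gap from the HOMO of partner A to the LUMO of partner B at B3LYP-D3(BJ)/def2-SVP, 5.5 eV.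

Now the geometry, one new bond at a time. For scale, the finished ring has C5-C2 measuring 1.51 Å at the product end of the path. The optimised saddle point has C5-C2 measuring 2.32 Å at the transition state. The forecast of 2.25 Å for C5-C2 came out 0.07 Å too short, which counts as a hit.

The nitrogen end needs the same two readings. The finished ring has N6-C8 measuring 1.43 Å at the product end of the path, and the saddle point has N6-C8 measuring 2.19 Å at the transition state. For this bond, the forecast of 2.55 Å for N6-C8 came out 0.36 Å too long. The guess that C5-C2 would be the shorter of the two at the transition state does not hold: N6-C8 is the shorter.

A distance says nothing directly about how much bond exists at that distance, so a second measure is needed. Bond orders are Wiberg bond orders in the IAO basis, at B3LYP-D3(BJ)/def2-SVP. On this measure, the bond order of C5-C2 at the transition state, 0.26, and that of N6-C8, 0.31, are about the same. The neighbouring bonds inside the two partners stand at a bond order of 1.25 for C5-N7 at the transition state, a bond order of 2.53 for C2-C8 and a bond order of 2.26 for N7-N6.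

How many stages does the path contain? The path has a single stage, and along the path C5-C2 and N6-C8 change together. How much of the journey is done at the saddle point? C5-C2 has covered 27% of the way to its product bond order at the transition state, and N6-C8 has covered 28% of the way to its product bond order. N6-C8 and C5-C2 are about equally far along at the transition state, with a synchronicity of 0.98 at the transition state. Where does that leave the saddle point on the path as a whole? The two forming bonds have made 27% of their change in bond order on average at the transition state. The blind forecast that the transition state would be early holds: the transition state is early.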